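As drawn, `O=[C:2]=[C:7](F)F.COC(=O)[C:1]#[C:9]C(F)(F)F>>COC(=O)[C:1]1=[C:9](C(F)(F)F)[C:7](F)(F)[C:2]1=O` places two fluorine atoms on C7 and a doubly bonded oxygen on C2, while C1 carries the ester group and C9 the trifluoromethyl group. Partner A is `O=[C:2]=[C:7](F)F`, which bears C2 and C7, and partner B is `COC(=O)[C:1]#[C:9]C(F)(F)F`, which bears C1 and C9. As drawn, from left to right, this step is a [2+2] cycloaddition of a ketene with an alkyne to a cyclobutenone.

Two new bonds form, C7-C9 and C2-C1. C7-C2 drops to a single bond, and C1-C9 passes from a triple to a double bond. The product as drawn holds a four-membered ring, with the ester group and the trifluoromethyl group on its carbon-carbon double bond and the two fluorine atoms beside the ketone carbon. Several questions stay open at this point. Do the two new bonds form in a single passage over one barrier? Which of them has come further at the saddle point? Which partner gives electrons, and how high is the barrier?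

By bond order is meant the Wiberg bond order in the IAO basis, by charge the IAO charge, at B3LYP-D3(BJ)/def2-SVP. The optimised saddle point, which has a single imaginary frequency of 368i cm-1, shows lengths of 2.82 Å for C7-C9 and 1.97 Å for C2-C1 at the transition state. The two contacts carry a C7-C9 bond order of 0.10 and a C2-C1 bond order of 0.33. C7-C9 has made 11% of its change in bond order, and C2-C1 has made 34% of its change in bond order. Along the path C7-C9 lags behind C2-C1. The path runs in two stages through a single transition state, with no minimum between them. Which atoms move in the reaction coordinate? C2-C1 makes up 98% of the stretching of the two forming bonds in the imaginary mode. On average the two forming bonds stand at 22% of their change in bond order at the transition state, and this is an early transition state.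

As for the electrons, partner B has given up 0.10 e of charge at the transition state, and partner A has taken up 0.10 e of charge at the transition state.

The energy comes next. What follows is electronic energy at M06-2X/def2-TZVP on geometries from B3LYP-D3(BJ)/def2-SVP in the gas phase, with each barrier counted from the complex of the two partners, wherever nothing else is named. For this step the calculation gives a barrier of 17.1 kcal/mol at M06-2X/def2-TZVP//B3LYP-D3(BJ)/def2-SVP in the gas phase, in electronic energy, above the complex of the two partners. What does it cost to bend each partner into shape? The electronic distortion energy of partner B at B3LYP-D3(BJ)/def2-SVP in the gas phase, 4.2 kcal/mol, is smaller than that of partner A, 12.6 kcal/mol. And where does the step end? The computed path closes with a reaction energy of -66.2 kcal/mol at M06-2X/def2-TZVP//B3LYP-D3(BJ)/def2-SVP in the gas phase, in electronic energy, between the minima at the two ends of the path.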